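In `N#C[CH2:5][C:6](=O)[N:4]=[N+:3]=[N-:1]>>N#C[CH2:5][N:4]=[C:6]=O.[N:3]#[N:1]`, C5-N4 has to form, and C5-C6 and N4-N3 have to break. The reactant carries a cyano group on the methylene carbon C5, and C5 is joined to the carbonyl carbon C6. C6 bears the carbonyl oxygen and the azide group, a chain of three nitrogens: N4 is the one on C6, N3 is the middle one with a formal positive charge, and N1 is the terminal one with a formal negative charge. On the product side the same atoms stand in two molecules. One is the isocyanate `N#C[CH2:5][N:4]=[C:6]=O`, in which C5 is bonded to N4 and N4 to C6, and C6 still holds its oxygen. The other is dinitrogen `[N:3]#[N:1]`, made of N3 and N1. So the methylene carbon changes its partner: it leaves C6 and ends on N4, the nitrogen that was already joined to C6. The cyano group travels with C5, and neither of its atoms carries a label. C6 has three neighbours in the azide and two in the isocyanate, and C6-N4 rises to a double bond. N4 has two neighbours on both sides of the equation: one carbon and one nitrogen as drawn in the reactant, two carbons as drawn in the product. N3-N1, a double bond as drawn in the azide group, is a triple bond in dinitrogen, and neither product bears a formal charge. Three of the five bond changes touch N4; C5-C6 and N3-N1 are the two that stand away from it. How high does the saddle point between these two sides lie?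

Energies are electronic, at B3LYP-D3(BJ)/def2-SVP; the barrier is counted from the minimum at the reactant end of the path; each number in a solvent rests on single points at the gas-phase geometries and is set against the gas phase; 0.5 kcal/mol or less counts as about the same. The calculation finds a barrier of 37.4 kcal/mol in the gas phase for this step. In the conductor-like model acetonitrile raises the barrier by 0.3 kcal/mol and toluene raises it by 0.1 kcal/mol: both count as about the same as in the gas phase. In SMD acetonitrile raises the barrier by 0.8 kcal/mol and toluene raises it by 0.4 kcal/mol: the second counts as about the same as in the gas phase. For each solvent the two continuum models, the conductor-like one and SMD, give barriers within 0.5 kcal/mol of each other. By charge is meant the IAO charge. The labelled atoms are, as drawn, the methylene carbon C5, the carbonyl carbon C6 and the azide nitrogens N4, N3 and N1; at them C5-N4 forms, C5-C6 and N4-N3 break, C6-N4 rises to a double bond and N3-N1 rises to a triple bond. Signs aside, the labelled atoms bear 0.38 e less charge at the transition state than at the reactant end of the path. In every 100 steps computed alike whose labelled atoms bear over 0.10 e less charge, signs aside, at the transition state, acetonitrile in the conductor-like model lowers the barrier in 31, raises it in 33 and leaves it about the same in 36: this step belongs to the 36 with about the same barrier; in SMD acetonitrile raises this step's barrier. With the geometries unchanged, a better level, ωB97M-V/def2-TZVP, gives this step a gas-phase barrier of 28.8 kcal/mol.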